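Study notes on one step, written so I can rerun the thinking later. The forecaster saw the structures, the bonds that change, the level, the medium and what was asked, and it saw no number of the calculation. So start where it started, with the drawing: `C/[N+:8]([CH2-:3])=[CH:2]/[C:9](C)=O.C/[CH:5]=[CH:4]/C(F)(F)F>>C[N:8]1[CH2:3][C@@H:4](C(F)(F)F)[C@H:5](C)[C@H:2]1[C:9](C)=O`

As drawn, from left to right, this step is a 1,3-dipolar cycloaddition of an azomethine ylide to an alkene.

Partner A is `[CH2-:3]/[N+:8](C)=[CH:2]\[C:9](C)=O`, which bears C2, C3, N8 and C9, and partner B is `C/[CH:5]=[CH:4]/C(F)(F)F`, which bears C4 and C5.

Reading the drawing first. N8 carries a methyl group and a formal positive charge. C3 is a methylene end with a formal negative charge, and C2 is doubly bonded to N8 and carries the acetyl group through C9. In partner B, C5 bears a methyl group and C4 bears a trifluoromethyl group, and the two groups are trans across the double bond. Two bonds form, C2-C5 and C3-C4, and C5-C4 and C2-N8 each drop to a single bond. The product is a five-membered ring holding one nitrogen.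

Now the forecaster's line of thought. The forecaster reasoned that the two ends of partner A should behave differently. It expected C3 to carry the bulk of the nucleophilic character and to be open to attack. The forecaster thought the acetyl group on C2 would withdraw electron density from that end and get in the way of the methyl group on C5. It expected C3-C4 to be comparatively short at the transition state and C2-C5 distinctly longer. The forecaster reasoned that the trifluoromethyl group should lower the pi-star level of the alkene. That should favour the interaction with the highest occupied orbital of partner A and keep the barrier down. It reasoned that the acetyl and methyl groups would come close, which should cost some of that gain. The forecaster guessed a figure for the barrier from these two effects. The forecaster concluded that a barrier of that kind and bonds still long should put the transition state early on the path.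

Now the calculation, which follows the endo transition state, with the acetyl carbonyl group s-cis to the C2-N8 double bond. Endo and exo go by the alkene's methyl group here, and not by its trifluoromethyl group. Along the path the bonds change in one stage.

Geometry comes next. The optimised saddle point has a C3-C4 distance of 2.32 Å at the transition state. The forecast of 2.18 Å for C3-C4 proved 0.14 Å too short, which counts as a hit.

Across the forming ring, the same structure has a C2-C5 distance of 2.46 Å. The forecast of 2.35 Å for C2-C5 proved 0.11 Å too short, which counts as a hit.

Putting the two distances side by side, C3-C4 at the transition state, 2.32 Å, is shorter than C2-C5, 2.46 Å. For scale, the ring at the end of the path has a C3-C4 distance of 1.55 Å at the product end of the path and a C2-C5 distance of 1.58 Å.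

Now the bonding at the saddle point. By bond order is meant the Wiberg bond order in the IAO basis, by charge the IAO charge, at B3LYP-D3(BJ)/def2-SVP. In the old framework the calculation has a bond order of 1.55 for C5-C4 at the transition state, a bond order of 1.14 for C2-C9 and a bond order of 1.38 for C3-N8. For the two new bonds, the bond order of C2-C5 at the transition state, 0.25, and that of C3-C4, 0.30, are about the same. How far along the path is that? C2-C5 stands at 27% of its change in bond order at the transition state, and C3-C4 stands at 31% of its change in bond order. The two forming bonds have made 29% of their change in bond order on average. The blind forecast that the transition state would be early holds: the transition state is early.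

Then the charges, atom by atom, each beside its starting value. The acetyl-bearing carbon of partner A shows a charge of -0.27 e on C2 at the reactant end of the path and a charge of -0.19 e on C2 at the transition state. Its methylene counterpart shows a charge of -0.22 e on C3 at the reactant end of the path and a charge of -0.19 e on C3 at the transition state. On partner B, the methyl-bearing carbon shows a charge of -0.07 e on C5 at the reactant end of the path and a charge of -0.11 e on C5 at the transition state. The carbon with the trifluoromethyl group shows a charge of -0.23 e on C4 at the reactant end of the path and a charge of -0.24 e on C4 at the transition state. Counted by molecule, partner A has given up 0.13 e of charge at the transition state, and partner B has taken up 0.13 e of charge at the transition state.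

Energies last. What follows is electronic energy at ωB97M-V/def2-TZVP on geometries from B3LYP-D3(BJ)/def2-SVP in the gas phase, with each barrier counted from the separated molecules, wherever nothing else is named. Each partner has to pay for reaching its shape at the saddle point. On that cost, the electronic distortion energy of partner A at B3LYP-D3(BJ)/def2-SVP in the gas phase, 9.9 kcal/mol, and that of partner B, 9.7 kcal/mol, are about the same. Against it stands an electronic interaction energy of -18.9 kcal/mol between the two distorted partners at the transition state at B3LYP-D3(BJ)/def2-SVP in the gas phase.

For the step as a whole, the calculation has a reaction energy of -59.6 kcal/mol between the separate, relaxed molecules of the two sides, in electronic energy at ωB97M-V/def2-TZVP//B3LYP-D3(BJ)/def2-SVP in the gas phase.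

Last comes the height of the saddle point itself, with a barrier of 5.1 kcal/mol above the separated molecules, in electronic energy at ωB97M-V/def2-TZVP//B3LYP-D3(BJ)/def2-SVP in the gas phase. The blind forecast of 11.0 kcal/mol for the barrier in electronic energy above the separated molecules at ωB97M-V/def2-TZVP//B3LYP-D3(BJ)/def2-SVP in the gas phase proved 5.9 kcal/mol too high.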